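What has to break and what has to be made when this molecule comes apart: `COC(=O)[C:1]1=[C:5](C(F)(F)F)[C@H:8]2[CH:6]=[CH:9][C@@H:10]1[CH2:2][CH2:3]2>>COC(=O)[c:1]1[c:5](C(F)(F)F)[cH:8][cH:6][cH:9][cH:10]1.[CH2:2]=[CH2:3]`?

The step drawn here, read from left to right, is a retro-Diels-Alder loss of an alkene from a bicyclooctadiene to an arene.

Two bonds have to break, C8-C3 and C10-C2. No new bond joins two atoms that were apart in the reactant: every other change is a change of order between atoms that are already bonded.

Take the reactant as drawn. C8 and C10 are the two bridgeheads, each with one hydrogen, and three bridges of two carbons link them. One bridge is the pair C5 and C1, joined by a double bond: C1 is bonded to C10 and bears the methyl ester group, and C5 is bonded to C8 and bears the trifluoromethyl group. A further bridge is the pair C6 and C9, also joined by a double bond, each with one hydrogen; C6 is bonded to C8 and C9 to C10. The remaining bridge is the saturated pair C2 and C3, two methylene carbons, with C2 on C10 and C3 on C8. Any two bridges and the bridgeheads close a six-membered ring.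

Now the changes of order. C2-C3 is a single bond in the reactant and rises to a double bond. C8-C5, C8-C6, C1-C10 and C10-C9 are single bonds in the reactant and gain double-bond character. C5-C1 and C9-C6 are double bonds in the reactant and end as ring bonds of the arene. The ester group and the trifluoromethyl group have no bond among these changes.

What is new on the right is a benzene ring, with the ester on C1 and the trifluoromethyl group on its neighbour C5, and a separate molecule of ethene, with C2 and C3 as its two methylene ends.

Both barriers count from the reactant at its lowest located minimum, at B3LYP-D3(BJ)/def2-SVP, with geometries and harmonic frequencies of that level, as an ideal gas at 298.15 K and 1 atm; in this class one molecule passes through the saddle point.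

The Gibbs free energy of activation is the electronic barrier plus the changes in zero-point energy and thermal enthalpy, plus the entropy term, which is minus the temperature times the change in entropy.

In electronic energy 28.5 kcal/mol, in free energy 25.8 kcal/mol: this reaction's correction comes to -2.7 kcal/mol.

One molecule keeps its translation and nearly all its rotation: the entropy term alone comes to -0.2 kcal/mol.

113 reactions counted for the class: a median correction of -3.0 kcal/mol, four in five between -3.4 kcal/mol and -2.7 kcal/mol; here it lies at the upper end of that range.

For a further reaction of the class: its electronic barrier less 3.0 kcal/mol, margin 0.4 kcal/mol: enough in at least four of five counted reactions.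

For this reaction the median correction gives 25.5 kcal/mol, the computed barrier 25.8 kcal/mol: a gap of 0.3 kcal/mol, inside the margin.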